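Which groups sit at the reacting atoms of `C[C:6](=[O:7])[C:2](c1ccccn1)=[C:10]=[O:3].C[CH:1]=[O:9]>>C[C:6]1=[C:2](c2ccccn2)[C:10](=[O:3])[O:9][C@H:1](C)[O:7]1`? In the left-hand molecule, C10 is the central carbon of a ketene unit, doubly bonded to O3 and to C2. C2 carries a pyridine ring, joined through the ring carbon next to the nitrogen, and also an acetyl group, whose carbonyl carbon C6 holds a methyl group and the double bond to O7. The right-hand molecule is acetaldehyde: C1 carries a hydrogen and a methyl group and is doubly bonded to O9.

As drawn, from left to right, this step is a [4+2] cycloaddition of an alpha-oxoketene with a carbonyl compound to a 1,3-dioxin-4-one.

Which bonds are new? Two bonds form, O7-C1 and C10-O9. The acetyl oxygen O7 ends up on the aldehyde carbon, and the aldehyde oxygen O9 on the ketene carbon.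

What becomes of the double bonds of the reactants? C1-O9 drops to a single bond, O7-C6 drops to a single bond, C2-C10 drops to a single bond, and C6-C2 rises to a double bond.

What do the carbons of the product carry? The new ring has six atoms, in the sequence C6, C2, C10, O9, C1, O7. C10 is now an ester carbon, bonded to O3 and O9. C1 now stands between O7 and O9 as an acetal carbon with four different substituents, and the product is drawn as one of its two mirror forms.

All barriers rest on electronic energies from B3LYP-D3(BJ)/def2-SVP; every barrier is taken from the separated molecules; the geometries are those optimised in the gas phase, and a solvent model enters by single-point energies on them.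

This step has a barrier of 4.0 kcal/mol in the gas phase and one of 6.5 kcal/mol in a conductor-like polarizable continuum model of acetonitrile: the change of medium shifts the barrier by +2.5 kcal/mol.

Across the 86 steps counted in this class, eight of ten shifts lie from +1.2 kcal/mol to +3.4 kcal/mol, around a median of +2.6 kcal/mol; this step belongs to those counted and lies within that span.

As for a further step of this class, the estimate of the barrier in the conductor-like model of acetonitrile is the value in the gas phase plus 2.6 kcal/mol; that estimate has a margin of 1.4 kcal/mol, the span's greatest distance from the median; that margin is on the change of medium alone; the margin of this class is larger than half of its median shift (1.4 kcal/mol against 2.6 kcal/mol): in eight of ten counted steps the barrier shifts the same way, by +1.2 kcal/mol at one end and +3.4 kcal/mol at the other.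

Worked through for this step, 4.0 kcal/mol plus 2.6 kcal/mol equals 6.6 kcal/mol; computed in the conductor-like model of acetonitrile, the barrier is 6.5 kcal/mol, and that leaves 0.1 kcal/mol, inside the margin; had nothing been added, 2.5 kcal/mol would lie between the two.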